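How high is the barrier of this step, and how far does that number depend on the level of theory?

Start with the ring of reacting atoms in the step `[CH:2]#[N+:9][NH-:8].CN(Cc1ccccc1)[C:6]#[N:3]>>CN(Cc1ccccc1)[c:6]1[nH:8][n:9][cH:2][n:3]1`: at the saddle point C2, N9, N8, C6 and N3 form a ring of five atoms. The step drawn here, read from left to right, is a 1,3-dipolar cycloaddition of a nitrile imine to a nitrile.

Now read the two molecules on the left. In the first, C2 carries a hydrogen and a triple bond to N9, which has the positive formal charge; N8, next to it, has the negative formal charge and its own hydrogen. In the second, C6 is triply bonded to N3 and singly bonded to an amino nitrogen that bears a methyl group and a benzyl group. Two bonds form, C2-N3 and N8-C6. The drawn product holds a ring of five atoms, with a hydrogen on N8 and the amino nitrogen on C6.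

Two questions stand open. How high is the barrier at the level of the optimisation? And what does each other level give for the barrier and the reaction energy?

The saddle point and the minima on both sides were optimised at B3LYP-D3(BJ)/def2-SVP, and every other level here is a single point on those structures. The level is B3LYP-D3(BJ)/def2-SVP in the gas phase and the energies are given in electronic energy, unless something else is named; a barrier is counted from the separated molecules. The step has a barrier in electronic energy above the separated molecules at B3LYP-D3(BJ)/def2-SVP in the gas phase that comes to 3.8 kcal/mol. For the whole step, the calculation arrives at a reaction energy of -87.0 kcal/mol in electronic energy between the separate, relaxed molecules of the two sides at B3LYP-D3(BJ)/def2-SVP in the gas phase.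

Now the single points, one level after another. The first single point yields a barrier in electronic energy above the separated molecules at B3LYP/6-31G(d)//B3LYP-D3(BJ)/def2-SVP in the gas phase that comes to 9.2 kcal/mol. Its value for the whole step is a reaction energy of -80.8 kcal/mol in electronic energy between the separate, relaxed molecules of the two sides at B3LYP/6-31G(d)//B3LYP-D3(BJ)/def2-SVP in the gas phase. Going from B3LYP-D3(BJ)/def2-SVP to B3LYP/6-31G(d)//B3LYP-D3(BJ)/def2-SVP, in electronic energy in the gas phase, raises the barrier, counted from the separated molecules, by 5.4 kcal/mol.

The next level keeps that basis set and changes the functional, and here the step shows a barrier in electronic energy above the separated molecules at M06-2X/6-31G(d)//B3LYP-D3(BJ)/def2-SVP in the gas phase that comes to 6.7 kcal/mol. Across the step stands a reaction energy of -92.8 kcal/mol in electronic energy between the separate, relaxed molecules of the two sides at M06-2X/6-31G(d)//B3LYP-D3(BJ)/def2-SVP in the gas phase. Going from B3LYP-D3(BJ)/def2-SVP to M06-2X/6-31G(d)//B3LYP-D3(BJ)/def2-SVP, in electronic energy in the gas phase, raises the barrier, counted from the separated molecules, by 2.9 kcal/mol.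

Another functional comes with the basis set of the optimisation, and on those structures the calculation finds a barrier in electronic energy above the separated molecules at ωB97X-D/def2-SVP//B3LYP-D3(BJ)/def2-SVP in the gas phase that comes to 6.0 kcal/mol. The full step carries a reaction energy of -96.0 kcal/mol in electronic energy between the separate, relaxed molecules of the two sides at ωB97X-D/def2-SVP//B3LYP-D3(BJ)/def2-SVP in the gas phase. Going from B3LYP-D3(BJ)/def2-SVP to ωB97X-D/def2-SVP//B3LYP-D3(BJ)/def2-SVP, in electronic energy in the gas phase, raises the barrier, counted from the separated molecules, by 2.2 kcal/mol.

The last level keeps that functional and takes a different basis set, and this single point comes out with a barrier in electronic energy above the separated molecules at ωB97X-D/6-311+G(d,p)//B3LYP-D3(BJ)/def2-SVP in the gas phase that comes to 7.9 kcal/mol. For the step as drawn it has a reaction energy of -88.8 kcal/mol in electronic energy between the separate, relaxed molecules of the two sides at ωB97X-D/6-311+G(d,p)//B3LYP-D3(BJ)/def2-SVP in the gas phase. Going from B3LYP-D3(BJ)/def2-SVP to ωB97X-D/6-311+G(d,p)//B3LYP-D3(BJ)/def2-SVP, in electronic energy in the gas phase, raises the barrier, counted from the separated molecules, by 4.1 kcal/mol.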